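How do the two ketenes `[O:2]=[C:5]=CF` and `O=[C:7]=[CH:8]C(F)(F)F` combine to give `O=C1O/C(=C\F)[C@H]1C(F)(F)F`, where on the path does the transition state lie, and how high is the barrier?

Two bonds have to be made, C8-C5 and C7-O2, and none has to be broken outright: C8-C7 drops to a single bond, and C5-O2 drops to a single bond. The labelled partners show where these atoms stand. In `FC=[C:5]=[O:2]`, C5 lies between O2 and the carbon that bears the fluorine. In `O=[C:7]=[CH:8]C(F)(F)F`, C7 lies between its own oxygen and C8, and C8 bears a hydrogen and the trifluoromethyl group.

The drawn product holds a four-membered ring with one oxygen in it. That oxygen is O2, which now stands between C5 and C7, and C8 closes the ring on the other side, also between C5 and C7. The two ketenes are thus used in different ways: one gives a carbon and its oxygen to the ring, the other gives two carbons. C7 keeps its own oxygen as a carbonyl group outside the ring, C8 keeps its hydrogen and the trifluoromethyl group, and the fluorine-bearing carbon stays outside the ring, double-bonded to C5.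

As drawn, from left to right, this step is a [2+2] cycloaddition of two ketenes to a 4-alkylidene beta-lactone (the diketene type).

Three questions stay open. Where along the path does the transition state lie? Do C8-C5 and C7-O2 change together or one after the other? How high is the barrier?

To follow the new bonds, their lengths and bond orders are needed, and the bond orders are of Wiberg's kind, in the IAO basis. For the energies, barriers are counted from the complex of the two partners; unless something else is named they are given in electronic energy, in the gas phase, at B3LYP-D3(BJ)/def2-SVP.

On the climb, the pairs of atoms to look at are C8 with C5 and C7 with O2: at 25% of the stretch of the path in which the bonds change the electronic energy at B3LYP-D3(BJ)/def2-SVP in the gas phase is 16.7 kcal/mol above the complex of the two partners, with C8-C5 at 1.98 Å (bond order 0.34), C7-O2 at 2.76 Å (0.06).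

Next comes the top of the path. The transition state comes at 46% of the stretch of the path in which the bonds change. Judged by how far the bond changes have come, the transition state is central. For the climb to this transition state, the calculation gives a barrier of 20.6 kcal/mol in electronic energy above the complex of the two partners at B3LYP-D3(BJ)/def2-SVP in the gas phase. Beside it stands a barrier of 21.9 kcal/mol in electronic energy above the complex of the two partners at ωB97M-V/def2-TZVP//B3LYP-D3(BJ)/def2-SVP in the gas phase.

What remains is the question of sequence. The path runs in one stage. Which of the two new bonds has come further at the transition state? At the transition state, C8-C5 is further along than C7-O2. As for the sequence, along the path C7-O2 lags behind C8-C5. C8-C5 is half changed at 33% of the stretch of the path in which the bonds change, and C7-O2 is half changed at 73% of that stretch.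

Past the transition state, the same two pairs of atoms are the ones to look at: at 99% of the stretch of the path in which the bonds change the electronic energy at B3LYP-D3(BJ)/def2-SVP in the gas phase is 14.1 kcal/mol below the complex of the two partners, with C8-C5 at 1.51 Å (bond order 0.97), C7-O2 at 1.44 Å (0.92).

The point at 99% of that stretch is not the path's end: its energy stands 19.1 kcal/mol above the minimum at the product end of the path. The step has a reaction energy of -33.2 kcal/mol in electronic energy between the minima at the two ends of the path at B3LYP-D3(BJ)/def2-SVP in the gas phase.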